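`C[C:7](O)=[O:5].[H]/N=[CH:3]/[C:1](N)=O`

Student: How high is the barrier when acetic acid adds across the bond between the imine carbon and the amide carbon, and what does the saddle point look like?

The forecaster reasoned that this is a four-centre exchange with no catalyst and no proton relay to help it. It reasoned that such an exchange would have poor orbital overlap, and that a robust bond between two unsaturated carbons would have to be given up. The forecaster thought two features would help somewhat. It pictured the lone pair on O5 attacking an electrophilic C3, and it thought that the migrating carbamoyl group could carry some anionic or radical-like character supported by the amide nitrogen. Even with that help, a very high barrier was expected. For the geometry, the forecaster argued that the attack of O5 on C3 should be the polar and easy component, so that this new bond should be largely made at the saddle point. It expected C1-C3 to be substantially stretched beyond a normal single bond, with the carbamoyl group pictured between C3 and C7. The forecaster judged that the transition state would be late.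

Now let us read the structures ourselves. The reactants are `C[C:7](O)=[O:5]` and `[H]/N=[CH:3]/[C:1](N)=O`, and the single product is `[H]/N=[CH:3]/[O:5][C:7](C)(O)[C:1](N)=O`. In the reactant, C1 is bonded to C3. In the product, O5 and C7 sit between these two atoms. C7-C1 forms, O5-C3 forms, and C1-C3 breaks. C7-O5 is drawn double in the acid and drops to a single bond in the product. At the saddle point the reacting atoms C1, C3, O5 and C7 make a ring of four atoms.

The RGD1 data set gives the saddle point and the energies: electronic energies at B3LYP-D3/TZVP in the gas phase, each side as the set optimised it, each molecule on its own. Ours, on the set's geometries, are the bond orders (Wiberg, IAO basis) and the IAO charges, at B3LYP-D3(BJ)/def2-SVP. The set assigned the saddle point to this reaction with a trained classifier, and it reports no path followed from it at a DFT level.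

Take the new carbon-oxygen contact to begin with. The optimised saddle point has an O5-C3 distance of 1.51 Å at the transition state. On that length, the forecast of 1.50 Å for O5-C3 is 0.01 Å shorter than the calculated value and counts as a hit. The carbon-carbon bond that is given up comes next, and the same structure shows a C1-C3 distance of 1.87 Å. The forecast of 2.15 Å for C1-C3 is 0.28 Å longer than the calculated value. The remaining contact of the ring appears with a C7-C1 distance of 2.32 Å.

The bond orders say how much of each change is present in this one picture: O5-C3 has made 65% of its change in bond order, C1-C3 has made 46% of its change in bond order, and C7-C1 has made 19% of its change in bond order. Across the set, the three forming and breaking bonds have made 43% of their change in bond order on average. Concerning the position of the saddle point, the blind forecast that the transition state would be late does not hold: the transition state is central.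

The energies remain. For the product side the data set has a reaction energy that comes to -6.5 kcal/mol. The way back carries a 75.7 kcal/mol reverse barrier above the product. In the forward direction the calculation gives a barrier of 69.1 kcal/mol above the separate reactants. As for your question about the height, the blind forecast of 85.0 kcal/mol for the barrier lies 15.9 kcal/mol over the calculated value.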